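Begin at the reactant end of the path, before any bond has started to change. You have two partners there, and the whole step, with its reacting atoms labelled, is `[CH2:8]=[S+:6][O-:1].CO[CH:9]=[CH2:2]>>CO[C@H:9]1[O:1][S:6][CH2:8][CH2:2]1`. The step drawn here, read from left to right, is a 1,3-dipolar cycloaddition of a sulfine (a thiocarbonyl oxide) to an alkene.

Take the left side, one partner at a time. What is the sulfine? It is a chain of three heavy atoms: C8, S6 and O1. C8 is a methylene end, carrying two hydrogens, and a double bond joins it to S6. S6 bears a formal positive charge and has a single bond to O1. O1 is a terminal oxygen with a formal negative charge. S6 carries no other group.

And the alkene? It is methyl vinyl ether, with its double bond between C2 and C9. C2 is a methylene end with two hydrogens. C9 carries one hydrogen and a methoxy group, attached through the oxygen of that group. This methoxy group is the one substituent on the alkene, and it stands directly on C9, next to C2.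

Which atoms meet? Read the labels across the arrow. The carbon end of the sulfine, C8, goes to the unsubstituted alkene carbon, C2. The oxygen end, O1, goes to the carbon with the methoxy group, C9. Two bonds form: C8-C2 and O1-C9. C8-S6 drops to a single bond, and C2-C9 drops to a single bond. S6-O1 is drawn as a single bond on both sides of the arrow.

What do you find at the product end? You find a saturated ring of five atoms, running C9, O1, S6, C8, C2 and back to C9. The formal charges are gone, and S6 and O1 are drawn neutral. S6 now sits between O1 and C8, while C8 and C2 are two adjacent methylene groups. C9 holds O1, C2, its hydrogen and the methoxy group, and it is drawn with one definite configuration.

And between the two ends? At the saddle point the reacting atoms form a ring of five atoms, and the arrangement is exo.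

Counted from the complex of the two partners, the energies are electronic, at B3LYP-D3(BJ)/def2-SVP in the gas phase; how far a bond has come is measured by the share made of its change in Wiberg bond order from end to end of the path. The barrier comes to 11.6 kcal/mol, the reaction energy to -43.6 kcal/mol. The saddle point has C8-C2 at 2.14 Å (bond order 0.40) and O1-C9 at 2.52 Å (bond order 0.18). The 299 steps of its class, computed alike, have a median of 37% for how far the two forming bonds have come at the saddle point, and eight of ten lie between 33% and 39%; here it is 29% on the mean: this step lies under the lower end of that span. Up to a reaction energy of -30.6 kcal/mol, their median, these steps make up the more downhill half, with saddle points at a median of 36%; the other half at 38%: in this class the bonds have come less far at the saddle points of the more downhill steps; this step is of the more downhill half. Its class beside two others computed alike, in the order of their median reaction energies; each gives that median and the median of how far the bonds have come at the saddle points: a 1,3-dipolar cycloaddition of a nitrile ylide to an alkyne, 46 steps: -91.5 kcal/mol, 16%; this step's class, 299 steps: -30.6 kcal/mol, 37%; a loss of carbon monoxide from a pyrrole-2,3-dione to an imidoylketene, 49 steps: +39.7 kcal/mol, 75%. Eight of ten or more of the steps of this step's class keep within 4 points of its median; allow for as much on a next step of the class; less far the more downhill that next step is. A basis as small as def2-SVP describes oxidised sulfur poorly. On the same geometries the more reliable ωB97M-V/def2-TZVP gives this step a barrier of 18.9 kcal/mol. For steps of this kind ωB97M-V/def2-TZVP puts the reaction energy about 4 kcal/mol higher than B3LYP-D3(BJ)/def2-SVP does, which would make it about -40 kcal/mol for this step. At ωB97M-V/def2-TZVP the median reaction energy for this step's class would be about -27 kcal/mol in place of -30.6 kcal/mol. At ωB97M-V/def2-TZVP the median reaction energy for the loss of carbon monoxide from a pyrrole-2,3-dione to an imidoylketene would be about +31 kcal/mol in place of +39.7 kcal/mol.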